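Start with what you can read off the drawing. The ring in `COC1=CC(=O)[C@@H]1OC(F)(F)F` has four members, all of them carbon. Now put the labels on: `CO[C:8]1=[CH:5][C:2](=O)[C@@H:1]1OC(F)(F)F`. C2 carries the carbonyl oxygen. C8 carries a methoxy group. C5 stands between C2 and C8 and carries one hydrogen. C1 carries one hydrogen and a trifluoromethoxy group, and it is joined to both C2 and C8. It is also the one atom with a stereo mark.

Which bonds have to change? C2-C1 breaks and the ring opens. C2-C5 rises to a double bond, C8-C1 rises to a double bond, and C5-C8 drops to a single bond. The open chain then runs C1, C8, C5, C2 and ends at the carbonyl oxygen, with a ketene unit at that end. C1 keeps its trifluoromethoxy group throughout, and C8 keeps its methoxy group.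

Where, then, is the fork? Both paths change the same four bonds, and they differ by name. One is the E-alkene path, `CO[C:8]1=[CH:5][C:2](=O)[C@@H:1]1OC(F)(F)F>>CO/[C:8]([CH:5]=[C:2]=O)=[CH:1]/OC(F)(F)F`, and the other is the Z-alkene path, `CO[C:8]1=[CH:5][C:2](=O)[C@H:1]1OC(F)(F)F>>CO/[C:8]([CH:5]=[C:2]=O)=[CH:1]\OC(F)(F)F`. Their starting structures differ in the stereo mark at C1 and are mirror images, but either enantiomer can take either path. Across the C8-C1 double bond of the products, the methoxy and trifluoromethoxy groups stand trans in the E-alkene and cis in the Z-alkene.

What would you expect from the structures alone? The forecaster reasoned that the trifluoromethoxy group on C1 would turn either toward the chain at C5 or away from it. It reasoned that the E-alkene would come from the inward turn and the Z-alkene from the outward turn. The forecaster thought that an inward turn would push an oxygen lone pair into the filled part of the breaking C2-C1 bond. An outward turn should avoid that repulsion. The forecaster thought that the trifluoromethyl group would weaken this lone-pair effect. The forecaster expected that the Z-alkene path would have the lower barrier. It also guessed a size for the gap between the two barriers.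

Before any energy, one convention: energies are given in electronic energy at ωB97M-V/def2-TZVP//B3LYP-D3(BJ)/def2-SVP in the gas phase, unless something else is named, and a barrier is counted from the reactant at its lowest located minimum. The blind forecast that the Z-alkene path would have the lower barrier holds: the barrier in electronic energy above the reactant at its lowest located minimum at ωB97M-V/def2-TZVP//B3LYP-D3(BJ)/def2-SVP in the gas phase on the E-alkene path, 32.6 kcal/mol, is higher than that on the Z-alkene path, 25.5 kcal/mol. On the size of the gap, the blind forecast of 5.0 kcal/mol for the gap by which the Z-alkene path would lie below the other, both barriers taken in electronic energy above the reactant at its lowest located minimum at ωB97M-V/def2-TZVP//B3LYP-D3(BJ)/def2-SVP in the gas phase, came out 2.1 kcal/mol too small.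

What is the verdict on the two paths? The Z-alkene path is favoured over the E-alkene path, of the paths computed, and the barrier in electronic energy above the reactant at its lowest located minimum at ωB97M-V/def2-TZVP//B3LYP-D3(BJ)/def2-SVP in the gas phase of the Z-alkene path lies 7.1 kcal/mol below that of the E-alkene path.

Now go to the saddle points themselves, with one more convention first: by bond order is meant the Wiberg bond order in the IAO basis, at B3LYP-D3(BJ)/def2-SVP. How far has the breaking bond stretched on each path? C2-C1 at the E-alkene transition state, 2.19 Å, is longer than that bond at the Z-alkene transition state, 2.15 Å. And where do the saddle points stand between ring and chain? The transition state is late in both paths.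

What about the open-chain ketenes at the end of each path? The reaction energy in electronic energy between the separate, relaxed molecules of the two sides at ωB97M-V/def2-TZVP//B3LYP-D3(BJ)/def2-SVP in the gas phase on the E-alkene path, 3.8 kcal/mol, is lower than that on the Z-alkene path, 6.3 kcal/mol.

Finally, how do the two barriers read with the method that supplied the geometries? The barrier in electronic energy above the reactant at its lowest located minimum at B3LYP-D3(BJ)/def2-SVP in the gas phase on the Z-alkene path, 22.1 kcal/mol, is lower than that on the E-alkene path, 29.5 kcal/mol.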